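How far can a class's median stand in for one of its members? I want to test that on one small case, and I start from the drawing.

The reactant is `[H]/[N:8]=[CH:1]/OCC(N)=O`. C1 carries H1, an oxygen and a double bond to N8. N8 carries one hydrogen of its own. The oxygen leads on through a methylene group to a primary amide, and that end is drawn the same on both sides. The product is `NC(=O)CO[C-:1]=[NH2+:8]`. Now C1 has lost its hydrogen and is drawn with a negative formal charge. N8 holds two hydrogens and is drawn with a positive one. So the event is plain. C1-H1 breaks. N8-H1 forms. H1 hops from one atom to its direct neighbour, and the reacting atoms C1, N8 and H1 close a ring of three atoms at the transition state. That is what the drawing gives me. I commit to it and move on.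

Where do I find something to lean on? In other reactions with the same bond changes.

The class is defined by the bonds that form, break and change their bond order (N8-H1 forms, C1-H1 breaks, and C1-N8 changes its bond order), by one reactant molecule and by the data set of Grambow, Pattanaik and Green, computed anew at B3LYP-D3(BJ)/def2-SVP; nothing else is shared by rule. The numbers of the class are counted over 52 of the reactions of this class from the data set of Grambow, Pattanaik and Green that we have computed anew, drawn by lot, each with a path of our own that joins its two ends.

Geometry before energy. How long is the new bond to nitrogen at those saddle points? Counting over them yields a median N8-H1 length of 1.18 Å at the transition states of the class. The spread is marked by a 10th-percentile N8-H1 length of 1.15 Å and a 90th-percentile N8-H1 length of 1.27 Å. For the bond to carbon I note a median C1-H1 length of 1.39 Å.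

What does that say for my case, with my case kept out of the count? For the bond to nitrogen, the class card's estimate of 1.18 Å for N8-H1 at the transition state, made without this reaction, came out 0.11 Å too short. For the bond to carbon, the class card's estimate of 1.39 Å for C1-H1 at the transition state, made without this reaction, came out 0.10 Å too long. The optimised saddle point itself has N8-H1 at 1.29 Å and C1-H1 at 1.29 Å at the transition state. On its place along the path, this is a central transition state. I leave the two lengths side by side and read nothing further into them.

Now the energies. I fix the convention once: what follows is electronic energy at ωB97M-V/def2-TZVP on geometries from B3LYP-D3(BJ)/def2-SVP in the gas phase wherever nothing else is named, with each barrier counted from the minimum at the reactant end of the path.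

What is the anchor? The count over the class yields a median barrier of the class of 69.9 kcal/mol in electronic energy above the minimum at the reactant end of the path. That number is a median. It is not this reaction's barrier. Toward the upper end of the spread stands a 90th-percentile barrier of the class of 83.9 kcal/mol.

What happens when the card is asked about this reaction alone? Here the class card's estimate of 69.8 kcal/mol for the barrier in electronic energy above the minimum at the reactant end of the path at ωB97M-V/def2-TZVP//B3LYP-D3(BJ)/def2-SVP in the gas phase, made without this reaction, came out 12.3 kcal/mol too low. How good is the card at this game over its own list? The test gives a mean absolute error of 6.9 kcal/mol for the card's own estimate of the barrier in electronic energy (the median of the other members), each member left out in turn. I put the two numbers next to each other and stop there.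

Last, the case's own figures. How does the product end of the path lie against the reactant end? The calculation finds a reaction energy of 29.5 kcal/mol in electronic energy between the minima at the two ends of the path at ωB97M-V/def2-TZVP//B3LYP-D3(BJ)/def2-SVP in the gas phase. And the climb over the three-atom ring comes out as a barrier of 82.1 kcal/mol in electronic energy above the minimum at the reactant end of the path at ωB97M-V/def2-TZVP//B3LYP-D3(BJ)/def2-SVP in the gas phase.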